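Look at the drawing before anything else: `F[C:7](=[CH2:8])[CH:6]=[O:5].C/[CH:1]=[CH:9]/Sc1ccccc1>>C[C@H:1]1[CH2:8][C:7](F)=[CH:6][O:5][C@@H:9]1Sc1ccccc1`. On the left stands `[CH2:8]=[C:7](F)[CH:6]=[O:5]`: O5 is double-bonded to C6, C6 is joined to C7, and C7 carries a fluorine and ends in the methylene carbon C8. Its partner is `C/[CH:1]=[CH:9]/Sc1ccccc1`, with a methyl on C1 and a phenylthio group on C9. Which bonds must form? C8-C1 and O5-C9, and a ring closes. What is changed in the second reaction? The chloro member starts from `[CH2:8]=[C:7](Cl)[CH:6]=[O:5]`, with chlorine on C7 in the place of fluorine. The varied group stands on C7, which gains neither new bond, right next to C8, which gains one.

What should that swap do to the barrier? The forecaster reasoned that both halogens would pull electrons inductively and lower the diene's empty orbital. It expected fluorine to donate far more strongly into the double bond, and that donation should raise the empty orbital and leave C8 a poorer acceptor. The forecaster thought that chlorine would donate far less, so that its inductive pull would stay undercut to a lesser degree. The forecaster expected the chloro member to have the lower barrier, and it guessed a size for the gap between the two.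

Unless something else is named, an energy here is an electronic energy at ωB97M-V/def2-TZVP on geometries from B3LYP-D3(BJ)/def2-SVP in the gas phase and a barrier is counted from the separated molecules. Now the two barriers. The blind forecast that the chloro member would have the lower barrier holds: the barrier in electronic energy above the separated molecules at ωB97M-V/def2-TZVP//B3LYP-D3(BJ)/def2-SVP in the gas phase for the fluoro member, 20.2 kcal/mol, is higher than that for the chloro member, 16.2 kcal/mol. How wide is the gap? The calculation finds that the barrier in electronic energy above the separated molecules at ωB97M-V/def2-TZVP//B3LYP-D3(BJ)/def2-SVP in the gas phase of the fluoro member lies 4.0 kcal/mol above that of the chloro member. The blind forecast of 1.5 kcal/mol for the gap by which the chloro member would lie below the other, both barriers taken in electronic energy above the separated molecules at ωB97M-V/def2-TZVP//B3LYP-D3(BJ)/def2-SVP in the gas phase, came out 2.5 kcal/mol too small.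

Now you can open up the two transition states. Both are exo, and in each the reacting atoms form a ring of six atoms. Endo and exo go by the alkene's methyl group here, and not by its thioether group. The bond orders are of Wiberg's kind, in the IAO basis, at B3LYP-D3(BJ)/def2-SVP. Where on the path do they stand? The transition state is early in both members. Start with C8-C1, the new bond beside the halogen, then go to O5-C9. The two members are about the same in the mean share of their change in bond order that the two forming bonds have made, the share of its change in bond order that C8-C1 has made and the share of its change in bond order that O5-C9 has made, all at the transition state. Inside each member, set the two new bonds against each other. At the transition state of the fluoro member, O5-C9 is less advanced than C8-C1, and C8-C1 is further along than O5-C9 at the transition state of the chloro member. How evenly do the two bonds change? The synchronicity at the transition state of the chloro member, 0.29, is smaller than that at the transition state of the fluoro member, 0.36.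

Where does each step end? In the computed products, the reaction energy in electronic energy between the separate, relaxed molecules of the two sides at ωB97M-V/def2-TZVP//B3LYP-D3(BJ)/def2-SVP in the gas phase for the fluoro member, -30.0 kcal/mol, is higher than that for the chloro member, -32.3 kcal/mol. Finally, look at the barriers from the geometry calculation itself: the barrier in electronic energy above the separated molecules at B3LYP-D3(BJ)/def2-SVP in the gas phase for the chloro member, 7.4 kcal/mol, is lower than that for the fluoro member, 10.8 kcal/mol.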